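Which bonds does `CC[C:8]#[N+:9][CH2-:5].C/[CH:3]=[N:2]/C>>CC[C:8]1=[N:9][CH2:5][N:2](C)[C@@H:3]1C` make and break, and what barrier does the step carry? The bonds to be made are C8-C3 and C5-N2; none is broken outright, and C3-N2 drops to a single bond. The step drawn here, read from left to right, is a 1,3-dipolar cycloaddition of a nitrile ylide to an imine. The ylide `[CH2-:5][N+:9]#[C:8]CC` has an ethyl group on C8, which is triple-bonded to N9; N9 bears the positive formal charge and is joined to C5, a methylene carbon with the negative one. The imine `C/[CH:3]=[N:2]/C` carries a methyl group and a hydrogen on C3 and a methyl group on N2, and is drawn E across the double bond. In the product `CC[C:8]1=[N:9][CH2:5][N:2](C)[C@@H:3]1C`, a neutral five-membered ring holds C8, N9, C5, N2 and C3; C8 and N9 now share a double bond, N2 is a tertiary amine nitrogen, and C3 is a stereocentre. Gas phase, electronic energies, barriers from the separated molecules; the geometries come from B3LYP-D3(BJ)/def2-SVP. Between B3LYP-D3(BJ)/def2-SVP and ωB97M-V/def2-TZVP this step's barrier moves by +2.2 kcal/mol: from 4.5 kcal/mol to 6.7 kcal/mol. Its class, 30 steps computed alike, has a median of +2.3 kcal/mol for that change, with eight of ten from +1.9 kcal/mol to +2.9 kcal/mol: this step lies inside that span. For a next step of this class computed alike, add the class's median to its barrier at B3LYP-D3(BJ)/def2-SVP and allow 0.6 kcal/mol either way for the barrier at ωB97M-V/def2-TZVP: the sum lay that near in eight of ten or more of the steps counted. Taken as it is, this step's barrier at B3LYP-D3(BJ)/def2-SVP misses the one at ωB97M-V/def2-TZVP by 2.2 kcal/mol; with the median added the sum reads 6.8 kcal/mol and misses by 0.1 kcal/mol: within the allowance. This step is itself among the 30 steps counted.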